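What can a sceptic take from the drawing alone? The step under examination is `CC(=O)[C:8]([CH:9]=[CH2:5])=[CH2:4].N#Cc1cccc([CH:1]=[O:2])c1>>CC(=O)[C:8]1=[CH:9][CH2:5][C@@H:1](c2cccc(C#N)c2)[O:2][CH2:4]1`. In the first molecule, C8 carries an acetyl group, with a double bond to the methylene end C4 and a single bond to C9; C9 in turn has a double bond to the methylene end C5. In the second molecule, C1 is an aldehyde carbon with a double bond to O2, and its aryl ring carries a cyano group in the meta position.

What must change to reach the product? C5-C1 forms and C4-O2 forms, and a six-membered ring closes through C8, C9, C5, C1, O2 and C4. C1-O2 drops to a single bond, C8-C4 drops to a single bond, C5-C9 drops to a single bond, and C9-C8 rises to a double bond. The step drawn here, read from left to right, is a hetero-Diels-Alder reaction of a diene with a heterodienophile.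

The drawing ends there, and the rest has to come from the calculation. The saddle point and the minima on both sides were optimised at B3LYP-D3(BJ)/def2-SVP, and every other level is a single point on those geometries. The transition state is exo, and at that saddle point the reacting atoms form a ring of six atoms. How high is the barrier, then, and how far does that number depend on the level? Energies are given in electronic energy at B3LYP-D3(BJ)/def2-SVP in the gas phase and a barrier is counted from the separated molecules, unless something else is named.

Start with the basis set: what does a change of basis set alone do to the barrier? With B3LYP-D3(BJ)/def2-SVP as the reference, B3LYP-D3(BJ)/def2-TZVP//B3LYP-D3(BJ)/def2-SVP gives a barrier, counted from the separated molecules, that is 2.9 kcal/mol higher, in electronic energy in the gas phase. Now keep the basis set and ask what a change of functional does. With B3LYP-D3(BJ)/def2-SVP as the reference, ωB97X-D/def2-SVP//B3LYP-D3(BJ)/def2-SVP gives a barrier, counted from the separated molecules, that is 3.8 kcal/mol higher, in electronic energy in the gas phase. One level remains, and it differs in both functional and basis set. With B3LYP-D3(BJ)/def2-SVP as the reference, M06-2X/6-311+G(d,p)//B3LYP-D3(BJ)/def2-SVP gives a barrier, counted from the separated molecules, that is 3.7 kcal/mol higher, in electronic energy in the gas phase.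

A shift is a difference, and a careful reader also wants the barriers themselves. The reference figure is a barrier of 15.3 kcal/mol above the separated molecules, in electronic energy at B3LYP-D3(BJ)/def2-SVP in the gas phase. The first of the other levels yields a barrier of 18.2 kcal/mol above the separated molecules, in electronic energy at B3LYP-D3(BJ)/def2-TZVP//B3LYP-D3(BJ)/def2-SVP in the gas phase. The second shows a barrier of 19.1 kcal/mol above the separated molecules, in electronic energy at ωB97X-D/def2-SVP//B3LYP-D3(BJ)/def2-SVP in the gas phase. The third delivers a barrier of 19.0 kcal/mol above the separated molecules, in electronic energy at M06-2X/6-311+G(d,p)//B3LYP-D3(BJ)/def2-SVP in the gas phase.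

One question is still open: what energy separates the two sides of the drawn step, level by level? The calculation starts from a reaction energy of -28.9 kcal/mol between the separate, relaxed molecules of the two sides, in electronic energy at B3LYP-D3(BJ)/def2-SVP in the gas phase. Next comes a reaction energy of -23.0 kcal/mol between the separate, relaxed molecules of the two sides, in electronic energy at B3LYP-D3(BJ)/def2-TZVP//B3LYP-D3(BJ)/def2-SVP in the gas phase. Then stands a reaction energy of -35.1 kcal/mol between the separate, relaxed molecules of the two sides, in electronic energy at ωB97X-D/def2-SVP//B3LYP-D3(BJ)/def2-SVP in the gas phase. The last entry is a reaction energy of -31.6 kcal/mol between the separate, relaxed molecules of the two sides, in electronic energy at M06-2X/6-311+G(d,p)//B3LYP-D3(BJ)/def2-SVP in the gas phase.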